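Which bonds have to be made and which broken between the labelled atoms of `CC(=O)O/[CH:7]=[CH:3]/[CH:6]=[CH2:2].CN(C)C(=O)[C:1]#[CH:8]>>CC(=O)O[C@@H:7]1[CH:3]=[CH:6][CH2:2][CH:8]=[C:1]1C(=O)N(C)C`? The step drawn here, read from left to right, is a Diels-Alder reaction with an alkyne as the dienophile. Turning an acyl group about its bond to the alkyne carbon can give more than one saddle point, and only one of them is given here, so its barrier is not shown to be the lowest; a check of eight reactions of amide, aldehyde, trifluoromethyl ketone and diester alkynes (b3lyp-d3bj with def2-svp, up to five starts each) found two to four, the two lowest about the same in height on six, close on two.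

Two bonds form, C2-C8 and C7-C1. No two atoms joined on the left are parted on the right; what goes is bond order, in three places. The diene `[CH2:2]=[CH:6]/[CH:3]=[CH:7]/OC(C)=O` is a chain of four carbons, with double bonds C3-C7 and C2-C6 linked by the single bond C6-C3. C2 is a methylene end. C7, at the other end, carries one hydrogen and the oxygen of an acetate group. The alkyne `[CH:8]#[C:1]C(=O)N(C)C` has a triple bond C8-C1. C8 carries a hydrogen, and C1 carries the carbonyl carbon of a dimethylamide group.

The product `CC(=O)O[C@@H:7]1[CH:3]=[CH:6][CH2:2][CH:8]=[C:1]1C(=O)N(C)C` is one molecule with a six-membered carbon ring, running C7, C3, C6, C2, C8, C1 and back to C7. The new bond C2-C8 joins the methylene end to the alkyne carbon that bears hydrogen. The new bond C7-C1 puts the carbon with the acetate oxygen next to the carbon with the amide group. C6-C3 rises to a double bond. C2-C6 drops to a single bond, and so does C3-C7. C8-C1 is drawn as a double bond on the right. The ring's two double bonds are kept apart by C2 on one side and C7 on the other, and C7 is drawn as a stereocentre.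

By reaction energy is meant the difference between the separate, relaxed molecules of the two sides; the comparison is of electronic energies in the gas phase; the two levels differ in how the energy is computed, not in the structures: the geometries are those of B3LYP-D3(BJ)/def2-SVP. This step's reaction energy reads -66.2 kcal/mol at B3LYP-D3(BJ)/def2-SVP and -58.2 kcal/mol at B3LYP-D3(BJ)/def2-TZVP, a shift of +8.0 kcal/mol. Over 393 counted steps of this class, the median shift is +7.1 kcal/mol, with eight of ten between +5.3 kcal/mol and +9.3 kcal/mol; among those counted, this step lies inside that span. With a further step of this class in hand, add 7.1 kcal/mol to its reaction energy at B3LYP-D3(BJ)/def2-SVP to estimate the one at B3LYP-D3(BJ)/def2-TZVP; 2.2 kcal/mol is the margin, as far as that span reaches from the median; that margin is on the change of level alone. Worked on this step, -66.2 kcal/mol plus 7.1 kcal/mol makes -59.1 kcal/mol, against -58.2 kcal/mol at B3LYP-D3(BJ)/def2-TZVP, 0.9 kcal/mol away, inside the margin; if the 7.1 kcal/mol is left out, the gap comes to 8.0 kcal/mol.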